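Student: How far can somebody get with this step from the structures alone, before any calculation?

Tutor: Start with what the forecaster could see, and what it could not. It had the two structures, the bonds that change, the level and the medium, and it saw no number of the calculation. The step as drawn is `c1ccc(O[C:8]([CH:6]=[C:1]=[O:10])=[O:7])cc1.FC(F)(F)[CH:9]=[O:5]>>FC(F)(F)[C@@H:9]1[O:7][C:8](Oc2ccccc2)=[CH:6][C:1](=[O:10])[O:5]1`. As drawn, from left to right, this step is a [4+2] cycloaddition of an alpha-oxoketene with a carbonyl compound to a 1,3-dioxin-4-one. Partner A is `[O:10]=[C:1]=[CH:6][C:8](=[O:7])Oc1ccccc1`, which bears C1, C6, O7, C8 and O10, and partner B is `[O:5]=[CH:9]C(F)(F)F`, which bears O5 and C9.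

Read the drawing with me. O7 is the carbonyl oxygen of the ester group, and C8 is its carbonyl carbon. C6 links C8 to the ketene carbon C1, which carries O10. In partner B, O5 is the aldehyde oxygen and C9 is the aldehyde carbon, which carries the trifluoromethyl group. The product carries a six-membered ring. Two bonds form to close it: O7-C9 and C1-O5. In the same step, O7-C8 drops to a single bond, C6-C1 drops to a single bond, C9-O5 drops to a single bond, and C8-C6 rises to a double bond.

Now follow the forecaster. The forecaster reasoned that the ketene carbon C1 should be strongly electrophilic. It mistook O5 for the better nucleophile of the two oxygens, though the oxygen of so electron-poor an aldehyde is a weaker nucleophile than the ester's O7. It expected O7 to be weakly nucleophilic in the mistaken belief that the phenoxy group and the conjugated system should spread out its lone pairs, when their resonance in fact pushes electron density onto O7. The forecaster expected C1-O5 to be well advanced at the transition state and O7-C9 to be noticeably longer. The forecaster judged that a ketene of this kind should be highly reactive toward a carbonyl partner. It expected the trifluoromethyl group to make the aldehyde an excellent acceptor. The forecaster guessed a barrier height from those two points. It pictured one bond well on its way and the other only beginning. The forecaster concluded that the transition state should be central.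

Now to the calculation, one question at a time. Unless something else is named, an energy here is an electronic energy at ωB97M-V/def2-TZVP on geometries from B3LYP-D3(BJ)/def2-SVP in the gas phase, and a barrier is counted from the separated molecules. How high is the climb? The calculation gives a 4.5 kcal/mol barrier in electronic energy above the separated molecules at ωB97M-V/def2-TZVP//B3LYP-D3(BJ)/def2-SVP in the gas phase. The blind forecast of 12.0 kcal/mol for the barrier in electronic energy above the separated molecules at ωB97M-V/def2-TZVP//B3LYP-D3(BJ)/def2-SVP in the gas phase lies 7.5 kcal/mol over the calculated value.

Next comes the cost of reshaping each partner. The electronic distortion energy of partner A at B3LYP-D3(BJ)/def2-SVP in the gas phase, 14.4 kcal/mol, is larger than that of partner B, 5.4 kcal/mol. The two partners in that shape then meet with an electronic interaction energy of -20.9 kcal/mol between the two distorted partners at the transition state at B3LYP-D3(BJ)/def2-SVP in the gas phase. Which orbital pairing has the narrower gap? The gap from the HOMO of partner A to the LUMO of partner B at B3LYP-D3(BJ)/def2-SVP, 4.5 eV, is smaller than the gap from the HOMO of partner B to the LUMO of partner A at B3LYP-D3(BJ)/def2-SVP, 6.4 eV.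

Now the saddle point itself, which carries a single imaginary frequency of 197i cm-1. We begin with the new bond to the aldehyde carbon. The optimised structure has O7-C9 at 1.96 Å at the transition state. The forecast of 2.35 Å for O7-C9 is 0.39 Å longer than the calculated value. The other new bond closes on the ketene carbon. Here the saddle point has C1-O5 at 2.00 Å. The forecast of 1.95 Å for C1-O5 is 0.05 Å shorter than the calculated value and counts as a hit. For scale, the path ends with O7-C9 at 1.42 Å at the product end of the path and C1-O5 at 1.41 Å.

To say how far the bonds have come, I need a convention: by bond order is meant the Wiberg bond order in the IAO basis, by charge the IAO charge, at B3LYP-D3(BJ)/def2-SVP. Start with the electrons. Partner A has given up 0.04 e of charge at the transition state, and partner B has taken up 0.04 e of charge at the transition state. Atom by atom, the calculation sets a charge of -0.35 e on O5 at the reactant end of the path beside a charge of -0.41 e on O5 at the transition state. On the ester side it sets a charge of -0.49 e on O7 at the reactant end of the path beside a charge of -0.43 e on O7 at the transition state.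

Then the bond orders. The two new bonds show O7-C9 with a bond order of 0.30 and C1-O5 with a bond order of 0.26. Inside partner A the computed structure has C8-C6 with a bond order of 1.20, O7-C8 with a bond order of 1.51 and C6-C1 with a bond order of 1.44. Partner B keeps C9-O5 with a bond order of 1.62. The motion across the saddle point can be read too: of the stretching of the two forming bonds in the imaginary mode, O7-C9 makes up 37%, and of the stretching of the two forming bonds in the imaginary mode, C1-O5 makes up 63%.

Finally, how far have the new bonds come? O7-C9 has covered 30% of the way to its product bond order at the transition state, and C1-O5 has covered 27% of the way to its product bond order. The two forming bonds have made 29% of their change in bond order on average. At the transition state, O7-C9 and C1-O5 are about equally far along. The forecaster's guess that C1-O5 would be well ahead of O7-C9 is not borne out. The blind forecast that the transition state would be central does not hold: this is an early transition state.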